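`C[C:1]#[N+:4][S-:8].C/[N:6]=[CH:5]/CC(F)F`

Which computed quantity changes from member to member along with the barrier when only the group on C1 is exchanged?

The methyl member sets out the reaction as drawn: `C[C:1]#[N+:4][S-:8].C/[N:6]=[CH:5]/CC(F)F>>C[C:1]1=[N:4][S:8][C@@H:5](CC(F)F)[N:6]1C`. The sulfur-bearing reactant, `C[C:1]#[N+:4][S-:8]`, is a chain of C1, N4 and S8, with a formal positive charge on N4 and a formal negative charge on S8, and C1 carries the methyl group. The imine, `C/[N:6]=[CH:5]/CC(F)F`, has a double bond between N6 and C5. Two bonds form, C1-N6 and S8-C5, and as drawn none breaks. C1-N4 is drawn triple in the reactant and double in the product, while N6-C5 is drawn double in the imine and single in the product. The two ends of the chain thus add across the double bond of the imine. The product, `C[C:1]1=[N:4][S:8][C@@H:5](CC(F)F)[N:6]1C`, contains a five-membered ring. Its ring atoms, in sequence, are C1, N4, S8, C5 and N6.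

All four members share this connection of atoms and the same imine. What differs sits in one place, on C1 itself, the carbon that takes up the new bond to N6. Beside the methyl member stand `N#CC[C:1]#[N+:4][S-:8]` in the cyanomethyl member, `FC(F)[C:1]#[N+:4][S-:8]` in the difluoromethyl member and `FC(F)(F)[C:1]#[N+:4][S-:8]` in the trifluoromethyl member. The atoms drawn on the carbon bound to C1 sort the members into three groups. In the methyl member that carbon bears hydrogens alone. In the difluoromethyl and trifluoromethyl members it bears two and three fluorine atoms. In the cyanomethyl member it bears a cyano group.

How high is the barrier in each member? For the energies that answer this, the level is ωB97M-V/def2-TZVP//B3LYP-D3(BJ)/def2-SVP in the gas phase, the energies are given in electronic energy and a barrier is counted from the separated molecules, unless something else is named. In rising order of the barrier in electronic energy above the separated molecules at ωB97M-V/def2-TZVP//B3LYP-D3(BJ)/def2-SVP in the gas phase: the trifluoromethyl member, -2.1 kcal/mol, and the cyanomethyl member, -1.3 kcal/mol, about the same; the difluoromethyl member, 0.4 kcal/mol; the methyl member, 2.1 kcal/mol. The four values cover a range of 4.2 kcal/mol between the lowest and the highest value of the barrier in electronic energy above the separated molecules at ωB97M-V/def2-TZVP//B3LYP-D3(BJ)/def2-SVP in the gas phase in the series.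

Now the reaction energy, the first quantity to set beside that order. In rising order of the reaction energy in electronic energy between the separate, relaxed molecules of the two sides at ωB97M-V/def2-TZVP//B3LYP-D3(BJ)/def2-SVP in the gas phase: the difluoromethyl member, -56.1 kcal/mol, and the cyanomethyl member, -55.9 kcal/mol, and the trifluoromethyl member, -55.8 kcal/mol, about the same; the methyl member, -48.2 kcal/mol.

The remaining quantities belong to the transition state, where the new bonds C1-N6 and S8-C5 are under construction. For these, bond orders are Wiberg bond orders in the IAO basis, at B3LYP-D3(BJ)/def2-SVP. Where does the transition state stand along the path? The transition state is early in all four members.

What is the distance across the new bond at C1? The optimised structures have C1-N6 at 2.01 Å at the transition state of the trifluoromethyl member and C1-N6 at 2.04 Å at the transition state of the cyanomethyl member. For the two remaining members they have C1-N6 at 2.07 Å at the transition state of the difluoromethyl member and C1-N6 at 2.06 Å at the transition state of the methyl member.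

A distance is one measure, and the bond order of the same bond is another. C1-N6 has covered 25% of the way to its product bond order at the transition state of the trifluoromethyl member, and C1-N6 has covered 28% of the way to its product bond order at the transition state of the cyanomethyl member. In the two remaining members, C1-N6 has covered 26% of the way to its product bond order at the transition state of the difluoromethyl member, and C1-N6 has covered 26% of the way to its product bond order at the transition state of the methyl member.

The question then passes to the other new bond, S8-C5, at the far end of the chain from C1. In rising order of the share of its change in bond order that S8-C5 has made at the transition state: the trifluoromethyl member, 8%; the difluoromethyl member, 17%, and the methyl member, 18%, and the cyanomethyl member, 19%, about the same.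

Both new bonds enter one further figure for each member. On average the two forming bonds stand at 17% of their change in bond order at the transition state of the trifluoromethyl member, and on average the two forming bonds stand at 24% of their change in bond order at the transition state of the cyanomethyl member. For the difluoromethyl and methyl members, on average the two forming bonds stand at 22% of their change in bond order at the transition state of the difluoromethyl member, and on average the two forming bonds stand at 22% of their change in bond order at the transition state of the methyl member.

How evenly do the two bonds change in each member? In rising order of the synchronicity at the transition state: the trifluoromethyl member, 0.50; the difluoromethyl member, 0.80, and the cyanomethyl member, 0.81, and the methyl member, 0.82, about the same.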